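Start with what sits on boron. In `CCC[B:2](CCC)[CH2:8][C:1]#[N:7]` boron, B2, carries two propyl groups and a cyanomethyl arm, bound through C8, with C1 and N7 at the end of that arm. In `N#Cc1cccc([B:2](c2cccc(C#N)c2)[CH2:8][C:1]#[N:7])c1` the arm is the same, and the two groups beside it on B2 are 3-cyanophenyl rings, each with its cyano group meta to boron.

Drawn out, the propyl case runs `CCC[B:2](CCC)[CH2:8][C:1]#[N:7]>>CCC[B:2](CCC)[N:7]=[C:1]=[CH2:8]`. The B2-N7 bond forms and the B2-C8 bond breaks, so boron walks from carbon to nitrogen along the arm. C8-C1 rises to a double bond, and the triple bond C1-N7 drops to a double bond. The one change between the two reactions is thus on B2 itself, an atom that makes one bond and breaks another. The varied groups are bound straight to it, and their own bonds stay as drawn.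

The forecaster pictured the nitrogen lone pair swinging into the empty orbital on boron. Anything that makes boron a better acceptor should bring the barrier down. The forecaster thought that propyl groups would leave boron a moderate acceptor. The forecaster reasoned that two 3-cyanophenyl rings would pull electrons away from boron and make it more acidic. The forecaster expected the 3-cyanophenyl member to have the lower barrier and guessed a figure for the gap.

The level here is ωB97M-V/def2-TZVP//B3LYP-D3(BJ)/def2-SVP in the gas phase and the kind of energy electronic energy, save where another is named; a barrier is measured from the reactant at its lowest located minimum. The blind forecast that the 3-cyanophenyl member would have the lower barrier holds: the barrier in electronic energy above the reactant at its lowest located minimum at ωB97M-V/def2-TZVP//B3LYP-D3(BJ)/def2-SVP in the gas phase for the 3-cyanophenyl member, 25.2 kcal/mol, is lower than that for the propyl member, 28.0 kcal/mol. On the size of the difference, the blind forecast of 3.0 kcal/mol for the gap by which the 3-cyanophenyl member would lie below the other, both barriers taken in electronic energy above the reactant at its lowest located minimum at ωB97M-V/def2-TZVP//B3LYP-D3(BJ)/def2-SVP in the gas phase, came out 0.2 kcal/mol too large, which counts as a hit. In the calculation, the barrier in electronic energy above the reactant at its lowest located minimum at ωB97M-V/def2-TZVP//B3LYP-D3(BJ)/def2-SVP in the gas phase of the propyl member lies 2.8 kcal/mol above that of the 3-cyanophenyl member.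

Now the two transition states, where the bond orders are of Wiberg's kind, in the IAO basis and the charges are IAO charges, at B3LYP-D3(BJ)/def2-SVP. The transition state is central in both members. Take the bond that has to break, the one on the atom that carries the change. B2-C8 at the transition state of the 3-cyanophenyl member, 2.05 Å, is shorter than that bond at the transition state of the propyl member, 2.12 Å. What about the bond being made at nitrogen? The two members are about the same in the B2-N7 distance and the charge on N7, all at the transition state.

That leaves the charges on the two ends of the breaking bond. At boron, the charge on B2 at the transition state of the 3-cyanophenyl member, 0.28 e, is more negative than that at the transition state of the propyl member, 0.34 e. At the carbon end the optimised structures have C8 with a charge of -0.35 e at the transition state of the 3-cyanophenyl member and C8 with a charge of -0.37 e at the transition state of the propyl member.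

Where does the step end? Going from reactant to product, the reaction energy in electronic energy between the reactant and the product, each at its lowest located minimum at ωB97M-V/def2-TZVP//B3LYP-D3(BJ)/def2-SVP in the gas phase for the 3-cyanophenyl member, -1.9 kcal/mol, is lower than that for the propyl member, 0.9 kcal/mol. Reading the barriers a second way, the barrier in electronic energy above the reactant at its lowest located minimum at B3LYP-D3(BJ)/def2-SVP in the gas phase for the 3-cyanophenyl member, 26.3 kcal/mol, is lower than that for the propyl member, 27.8 kcal/mol.

Which distance at the transition state goes with the barrier in this pair?

In this pair the lower barrier in electronic energy above the reactant at its lowest located minimum at ωB97M-V/def2-TZVP//B3LYP-D3(BJ)/def2-SVP in the gas phase goes with the shorter B2-C8 distance at the transition state.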